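`C[C:4](=O)[C@@H:5](N)[C:6](=O)[OH:2]`

Four atoms make the ring I have to watch: C4, C5, C6 and O2. I start from `C[C:4](=O)[C@@H:5](N)[C:6](=O)[OH:2]`. C5 carries the amino group and sits between two carbonyl carbons. C4 is the carbon of the acetyl group. C6 is the carbon of the acid group, and O2 is its hydroxyl oxygen. In the reactant three sides of that ring are already bonds. The open side is the one between O2 and C4.

Now I read the products. They are `N[CH:5]=[C:6]=O` and `C[C:4](=O)[OH:2]`. O2 ends up on C4, and it keeps its hydrogen. So C4-O2 forms. The acetyl carbon leaves C5, so C5-C4 breaks. The hydroxyl group leaves the acid carbon, so C6-O2 breaks. What remains on C5 and C6 is drawn with a double bond between them, so C5-C6 rises to a double bond. At the saddle point the reacting atoms form a ring of four atoms. I commit to that as the step: the hydroxyl group goes from one carbonyl carbon to the other across C5, and the molecule splits in two.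

The saddle point and the minima on both sides of it were optimised at B3LYP-D3(BJ)/def2-SVP. The other levels are single points on those geometries. Two questions are open. How high is the climb? How much does the number move when the level changes?

I fix the convention before any energy: what follows is electronic energy at B3LYP-D3(BJ)/def2-SVP in the gas phase wherever nothing else is named, with each barrier counted from the minimum at the reactant end of the path.

Barriers come next, and the calculation gives them side by side: on the geometries optimised at B3LYP-D3(BJ)/def2-SVP, the saddle point's and those of the minima on both sides, the barrier in electronic energy above the minimum at the reactant end of the path in the gas phase comes to 68.0 kcal/mol at B3LYP-D3(BJ)/def2-SVP, 68.4 kcal/mol at B3LYP/def2-SVP and 70.9 kcal/mol at M06-2X/def2-TZVP.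

Then the energy of the step. The geometry's own level gives a reaction energy of 33.2 kcal/mol in electronic energy between the minima at the two ends of the path at B3LYP-D3(BJ)/def2-SVP in the gas phase. The second level gives a reaction energy of 31.0 kcal/mol in electronic energy between the minima at the two ends of the path at B3LYP/def2-SVP//B3LYP-D3(BJ)/def2-SVP in the gas phase. The third gives a reaction energy of 30.1 kcal/mol in electronic energy between the minima at the two ends of the path at M06-2X/def2-TZVP//B3LYP-D3(BJ)/def2-SVP in the gas phase.

Now the shifts of the barrier, in the same order of levels. By the calculation, going from B3LYP-D3(BJ)/def2-SVP to B3LYP/def2-SVP//B3LYP-D3(BJ)/def2-SVP, in electronic energy in the gas phase, moves the barrier, counted from the minimum at the reactant end of the path, by 0.5 kcal/mol, which counts as about the same. For the third level, going from B3LYP-D3(BJ)/def2-SVP to M06-2X/def2-TZVP//B3LYP-D3(BJ)/def2-SVP, in electronic energy in the gas phase, raises the barrier, counted from the minimum at the reactant end of the path, by 3.0 kcal/mol.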